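`C/[C:5]([CH3:4])=[CH:9]/[CH:7]=[N:2]/c1ccccc1`

H4-N2 has to form and H4-C4 has to break, in the step `C/[C:5]([CH3:4])=[CH:9]/[CH:7]=[N:2]/c1ccccc1>>C[C:5](=[CH2:4])/[CH:9]=[CH:7]\[NH:2]c1ccccc1`. Read from left to right, H4 belongs to the methyl carbon C4, which is bonded to C5, and C5 carries a double bond to C9. C9 is joined to the imine carbon C7, and C7 has a double bond to N2, which bears the phenyl ring. On the way to the drawn product, H4-C4 breaks and H4-N2 forms. Along the chain, C4-C5 rises to a double bond, C5-C9 drops to a single bond, C9-C7 rises to a double bond and C7-N2 drops to a single bond. As drawn, from left to right, this step is a [1,5] sigmatropic shift of hydrogen from a methyl group, cis to the imine carbon and facing the lone pair of nitrogen, to the nitrogen of a 1-azadiene, giving a dienamine.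

The saddle point and the minima on both sides were optimised at B3LYP-D3(BJ)/def2-SVP in the gas phase; each other level named below is a single point on those geometries. Two questions are open. How high is this saddle point at each level? And how far does each barrier stand from the barrier at the level of the geometry?

Throughout, energies are given in electronic energy at B3LYP-D3(BJ)/def2-SVP in the gas phase, unless something else is named, and a barrier is counted from the reactant at its lowest located minimum. The level of the geometry itself puts the step at a barrier of 25.1 kcal/mol in electronic energy above the reactant at its lowest located minimum at B3LYP-D3(BJ)/def2-SVP in the gas phase.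

Another functional on the same basis set comes next, and the calculation has a barrier of 23.0 kcal/mol in electronic energy above the reactant at its lowest located minimum at PBE0-D3(BJ)/def2-SVP//B3LYP-D3(BJ)/def2-SVP in the gas phase. A third functional on that basis set brings a barrier of 26.4 kcal/mol in electronic energy above the reactant at its lowest located minimum at ωB97X-D/def2-SVP//B3LYP-D3(BJ)/def2-SVP in the gas phase. That third functional with another basis set brings a barrier of 28.1 kcal/mol in electronic energy above the reactant at its lowest located minimum at ωB97X-D/6-311+G(d,p)//B3LYP-D3(BJ)/def2-SVP in the gas phase. The remaining level pairs a fourth functional with a further basis set, and there the step has a barrier of 28.9 kcal/mol in electronic energy above the reactant at its lowest located minimum at ωB97M-V/def2-TZVP//B3LYP-D3(BJ)/def2-SVP in the gas phase.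

Now the two ends of the step, the reactant `CC(C)=C/C=N/c1ccccc1` and the product `C=C(C)/C=C\Nc1ccccc1`. The level of the geometry gives a reaction energy in electronic energy between the separate, relaxed molecules of the two sides at B3LYP-D3(BJ)/def2-SVP in the gas phase that comes to 1.5 kcal/mol. In the same order of levels, there is a reaction energy in electronic energy between the separate, relaxed molecules of the two sides at PBE0-D3(BJ)/def2-SVP//B3LYP-D3(BJ)/def2-SVP in the gas phase that comes to 0.8 kcal/mol. Next stands a reaction energy in electronic energy between the separate, relaxed molecules of the two sides at ωB97X-D/def2-SVP//B3LYP-D3(BJ)/def2-SVP in the gas phase that comes to 1.4 kcal/mol. Then comes a reaction energy in electronic energy between the separate, relaxed molecules of the two sides at ωB97X-D/6-311+G(d,p)//B3LYP-D3(BJ)/def2-SVP in the gas phase that comes to 2.1 kcal/mol. The remaining level has a reaction energy in electronic energy between the separate, relaxed molecules of the two sides at ωB97M-V/def2-TZVP//B3LYP-D3(BJ)/def2-SVP in the gas phase that comes to 2.3 kcal/mol.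

How far, then, does each level stand from the level of the geometry? The order of levels stays as it was, and the second functional on the shared basis set comes up again. In electronic energy in the gas phase, the change from B3LYP-D3(BJ)/def2-SVP to PBE0-D3(BJ)/def2-SVP//B3LYP-D3(BJ)/def2-SVP lowers the barrier, counted from the reactant at its lowest located minimum, by 2.1 kcal/mol.

The third functional is next, still on that basis set. In electronic energy in the gas phase, the change from B3LYP-D3(BJ)/def2-SVP to ωB97X-D/def2-SVP//B3LYP-D3(BJ)/def2-SVP raises the barrier, counted from the reactant at its lowest located minimum, by 1.3 kcal/mol.

Now the basis set is exchanged. In electronic energy in the gas phase, the change from B3LYP-D3(BJ)/def2-SVP to ωB97X-D/6-311+G(d,p)//B3LYP-D3(BJ)/def2-SVP raises the barrier, counted from the reactant at its lowest located minimum, by 3.0 kcal/mol.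

The remaining pair brings another functional and another basis set at once. In electronic energy in the gas phase, the change from B3LYP-D3(BJ)/def2-SVP to ωB97M-V/def2-TZVP//B3LYP-D3(BJ)/def2-SVP raises the barrier, counted from the reactant at its lowest located minimum, by 3.8 kcal/mol.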